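`Clc1ccc(C[C:4]#[CH:5])cc1.C[S:1][OH:9]`

A methyl group and O9 sit on S1, H9 sits on O9, a methylene group sits on C4, and C5 carries a hydrogen of its own, in the reaction as drawn: `Clc1ccc(C[C:4]#[CH:5])cc1.C[S:1][OH:9]>>C[S@@:1]([C:4](Cc1ccc(Cl)cc1)=[CH2:5])=[O:9]`.

The step drawn here, read from left to right, is a syn addition of a sulfenic acid to an alkyne over five centres, giving the vinyl sulfoxide.

What is the molecule on the left that holds the triple bond? It is a terminal alkyne, with C4 and C5 as its two alkyne carbons. Its methylene group links C4 to a benzene ring, and a chlorine stands para to that link on the ring.

And the other molecule on the left? That is the sulfenic acid, a chain of methyl group, S1, O9 and H9 with a single bond at each link.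

Which bonds are new and which are gone? Sulfur bonds to the alkyne carbon that bears the methylene group: C4-S1 forms. H9 passes from O9 to the terminal carbon: C5-H9 forms and O9-H9 breaks.

What stands on the right? One molecule, the vinyl sulfoxide. C5-C4, a triple bond on the left, is a double bond here, and C5 ends in two hydrogens. S1 carries the methyl group, C4 and O9, with the sulfur-oxygen link drawn double, and it is a stereocentre drawn in one configuration.

A reaction energy is the difference between the separate, relaxed molecules of the two sides; the two levels differ in how the energy is computed, not in the structures: the geometries are those of B3LYP-D3(BJ)/def2-SVP; the energies are electronic, in the gas phase.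

This step's reaction energy is -29.0 kcal/mol at B3LYP-D3(BJ)/def2-SVP and -31.9 kcal/mol at ωB97M-V/def2-TZVP; that is a shift of -2.9 kcal/mol.

Among the 289 steps counted for this class, shifts run from -5.1 kcal/mol to -2.8 kcal/mol in eight cases of ten, with a median of -4.4 kcal/mol; this step is among those counted and lies inside that span.

On a further step of the class, the estimate of the reaction energy at ωB97M-V/def2-TZVP is the value at B3LYP-D3(BJ)/def2-SVP less 4.4 kcal/mol; 1.6 kcal/mol is the margin (how far that span reaches from its median); the margin is on the shift between the two levels alone, not on how accurate either level is.

On this step: -29.0 kcal/mol less 4.4 kcal/mol gives -33.4 kcal/mol; at ωB97M-V/def2-TZVP the calculation gives -31.9 kcal/mol; the two values lie 1.5 kcal/mol apart, inside the margin.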